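Question: for the step drawn below, how high is the barrier, and by how much does that number differ from one level of theory to the next?

The structures as drawn are `CC[C:4]#[N+:5][CH2-:6].C[C:3]#[C:9]CC#N>>CC[C:4]1=[N:5][CH2:6][C:3](C)=[C:9]1CC#N`. In the molecule with the formal charges, an ethyl group sits on C4, C4 is joined to the positively charged N5, and N5 carries C6, a methylene end with a formal negative charge. In the alkyne, a methyl group sits on C3 and a cyanomethyl group sits on C9, which places the cyano group one carbon away from the triple bond. In the product, C4 is bonded to C9 and C6 is bonded to C3, and a ring of five atoms closes. Two bonds form, C4-C9 and C6-C3, and C9-C3 and C4-N5 are each drawn triple on the left and double on the right. The step drawn here, read from left to right, is a 1,3-dipolar cycloaddition of a nitrile ylide to an alkyne.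

The saddle point and the minima on both sides were optimised at B3LYP-D3(BJ)/def2-SVP, and each other level named here is a single point on those structures. Three questions are open. How high is the saddle point at each level? What reaction energy does each level give? By how much does each barrier differ from the barrier at the level of the geometry?

Throughout, energies are given in electronic energy at B3LYP-D3(BJ)/def2-SVP in the gas phase and a barrier is counted from the separated molecules, unless something else is named. For the level of the geometry itself, the calculation finds a 4.2 kcal/mol barrier in electronic energy above the separated molecules at B3LYP-D3(BJ)/def2-SVP in the gas phase. The single point with the same basis set comes out with an 11.6 kcal/mol barrier in electronic energy above the separated molecules at B3LYP/def2-SVP//B3LYP-D3(BJ)/def2-SVP in the gas phase. The single point with the other basis set comes out with a 10.0 kcal/mol barrier in electronic energy above the separated molecules at B3LYP/6-31G(d)//B3LYP-D3(BJ)/def2-SVP in the gas phase.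

Now the two ends of the step, the separate molecules on the left and the ring product on the right. The level of the geometry has a reaction energy that comes to -94.0 kcal/mol in electronic energy between the separate, relaxed molecules of the two sides at B3LYP-D3(BJ)/def2-SVP in the gas phase. The next single point has a reaction energy that comes to -85.7 kcal/mol in electronic energy between the separate, relaxed molecules of the two sides at B3LYP/def2-SVP//B3LYP-D3(BJ)/def2-SVP in the gas phase. The last one has a reaction energy that comes to -89.3 kcal/mol in electronic energy between the separate, relaxed molecules of the two sides at B3LYP/6-31G(d)//B3LYP-D3(BJ)/def2-SVP in the gas phase.

That leaves the differences in the barrier, taken in the same order. Take the dispersion term: at B3LYP-D3(BJ)/def2-SVP, in electronic energy, the D3(BJ) dispersion term lowers the barrier, counted from the separated molecules, by 7.4 kcal/mol. For the single point with the other basis set, in electronic energy in the gas phase, the change from B3LYP-D3(BJ)/def2-SVP to B3LYP/6-31G(d)//B3LYP-D3(BJ)/def2-SVP raises the barrier, counted from the separated molecules, by 5.8 kcal/mol (this shift includes the effect of dropping the dispersion correction).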